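The case under discussion is drawn as `c1c(C(c2c(N)nc(s2)NC[CH:5]=[CH2:7])=O)cccc1.[N+:4]([O-:2])#[C:3]c1ccc(cc1)F>>c1ccccc1C(=O)c1c(nc(s1)NC[C@H:5]1[O:2][N:4]=[C:3](c2ccc(F)cc2)[CH2:7]1)N`. Two molecules stand on the left. The substrate carries a five-membered ring with sulfur and nitrogen in it, and this ring bears an amino group, a benzoyl group and an allylamino side chain. That side chain ends in the double bond between C5 and C7, with C7 as its terminal methylene end. The fluorophenyl nitrile oxide has the chain of C3, N4 and O2, with the aryl ring on C3, a formal positive charge on N4 and a formal negative charge on O2. The product carries a new five-membered ring, and the fluorophenyl group is attached to it. Two bonds form, C7-C3 and C5-O2, while C7-C5 falls to a single bond and C3-N4 falls from a triple to a double bond.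

The reaction is a cycloaddition of a nitrile oxide to a terminal alkene.

The forecaster was shown the drawings, the changing bonds, the method and what was asked, but no number. The forecaster pictured the linear nitrile oxide bending at C3 and N4, and it judged this distortion to be the main cost of the barrier. The forecaster thought the alkene would give the addition scant electronic help. It reasoned that the polar groups and aromatic rings of the substrate could make contact with the oxygen O2 at the transition state. The forecaster concluded that such contacts would lower the barrier and leave it positive. The forecaster expected C7-C3 to be the shorter forming bond at the transition state, because it thought carbon-carbon overlap at the open terminal carbon would be strong. It expected C5-O2 to be the longer one, because it judged the oxygen end more diffuse and C5 more encumbered.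

A neural network potential named OrbMol v2 provided both energies and geometries. The potential imitates ωB97M-V with def2-TZVPD. Geometries and energies both carry a correction from a small network taught on like steps at the potential's target DFT level. Barriers count from the separate molecules, in gas-phase electronic energy.

The height of the barrier comes up for discussion here. The addition has a 5.7 kcal/mol barrier. The blind forecast of 9.0 kcal/mol for the barrier was 3.3 kcal/mol too high. For the step as a whole, the calculation yields a -59.4 kcal/mol reaction energy, between the isolated, relaxed molecules of the two sides. One initial conformer underlies the barrier.

The bonds at the transition state are the next subject. In what follows, GFN2-xTB gave both the charges and the Wiberg bond orders. Of the two bonds that form, the transition state has a C7-C3 bond order of 0.27 in the transition structure and a C5-O2 bond order of 0.18. Within the alkene and the nitrile oxide, the same structure has a C7-C5 bond order of 1.70, a C3-N4 bond order of 2.06 and an N4-O2 bond order of 1.37. As for charge, the substrate has given up electron density at the saddle point, and the fluorophenyl nitrile oxide has taken up electron density at the saddle point.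

The lengths remain to be considered. For comparison with the new bonds as they stand in the product, the calculation returns C7-C3 measuring 1.51 Å at the product end and C5-O2 at 1.45 Å at the path's end. The optimised saddle point shows C7-C3 measuring 2.17 Å. The guess of 2.22 Å for C7-C3 ended up 0.05 Å too long. The same structure has C5-O2 at 2.32 Å at the saddle point. The forecast of 2.40 Å for C5-O2 lay 0.08 Å too long.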